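Start with what sits on the reacting atoms in `C1CCC([C:6]([O:9][CH2:3][C:2]#[CH:4])=[CH2:5])C1>>C1CCC([C:6](=[O:9])[CH2:5][CH:4]=[C:2]=[CH2:3])C1`. On the left, C6 carries a cyclopentyl group, the ether oxygen O9 and a double bond to C5, and C5 is a bare methylene end with two hydrogens. O9 links C6 to C3, a methylene group with two hydrogens, and C3 stands on C2, the inner carbon of a terminal alkyne. C4 is the outer alkyne carbon and bears one hydrogen. So the reactant has an enol ether on one side of O9 and a propargyl group on the other, and the one substituent other than hydrogen on this chain of reacting atoms is the cyclopentyl group at C6, joined through a ring carbon that bears one hydrogen.

The step drawn here, read from left to right, is a propargyl Claisen-type [3,3]-sigmatropic rearrangement to an allene.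

One bond forms and one breaks. C5-C4 forms, joining the methylene end of the enol ether to the terminal alkyne carbon, and O9-C3 breaks, cutting the propargyl group off the oxygen. Four further bonds among the reacting atoms change their order. C6-O9 rises to a double bond, so the ether oxygen ends up as a ketone oxygen. C5-C6 drops to a single bond. C3-C2 rises to a double bond. C2-C4 goes from a triple bond to a double bond, and with that the alkyne becomes an allene, with C3 and C4 as its two ends and C2 as its middle carbon. At the saddle point the reacting atoms form a ring of six atoms: C5, C6, O9, C3, C2 and C4.

The product `[CH2:3]=[C:2]=[CH:4][CH2:5][C:6](=[O:9])C1CCCC1` is a ketone. C6 is its carbonyl carbon, and C5 is now a methylene group between C6 and C4. C4 bears one hydrogen and a double bond to C2, and C3 is the methylene end of the allene. The cyclopentyl group stays on C6 on both sides of the arrow.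

Counted from the minimum at the reactant end of the path, the energies are electronic, at B3LYP-D3(BJ)/def2-SVP in the gas phase; how far a bond has come is measured by the share made of its change in Wiberg bond order from end to end of the path. The step has a barrier of 26.8 kcal/mol and a reaction energy of -25.3 kcal/mol. The saddle point in numbers: C5-C4 2.07 Å (bond order 0.41) and O9-C3 1.67 Å (bond order 0.63). On the mean the two forming and breaking bonds have come 37% of their way at the saddle point; the 190 steps of its class computed alike show a median of 38%, eight of ten between 35% and 41%: this step lies inside that span. Up to a reaction energy of -24.2 kcal/mol, their median, these steps make up the more downhill half, with saddle points at a median of 37%; the other half at 40%: in this class the bonds have come less far at the saddle points of the more downhill steps; this step is of the more downhill half. Three classes computed alike, in the order of their median reaction energies, each with that median and with the median of how far the bonds have come at its saddle points: a Diels-Alder reaction with an alkyne as the dienophile, 78 steps: -54.9 kcal/mol, 29%; this step's class, 190 steps: -24.2 kcal/mol, 38%; a retro-hetero-Diels-Alder loss of carbon dioxide from a 3,6-dihydro-2-pyranone to a diene, 494 steps: -0.4 kcal/mol, 53%. A next step of this step's class has 3 points to allow for around the class's median: eight of ten or more of its steps keep within that; less far the more downhill that next step is.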